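Question: for the ring closure `C/[N:4]=[N:3]/[C:9](N)=[CH2:6]>>C[N:4]1[N:3]=[C:9](N)[CH2:6]1`, how high is the barrier, how long is the new bond at the saddle point, and where on the path does that saddle point lie?

On seeing the structures, the forecaster thought of a four-electron electrocyclic closure in which four atoms carry the reacting pi system. The open chain `[CH2:6]=[C:9](N)/[N:3]=[N:4]/C` has a methylene carbon, C6, at one end and the methyl-bearing azo nitrogen, N4, at the other. In the product `C[N:4]1[CH2:6][C:9](N)=[N:3]1` these two atoms are joined, so a four-membered ring is drawn. The forecaster reasoned that the open chain would be conjugated and relaxed while the small ring would be costly to build. It reasoned that the closure should therefore cost energy overall, and it concluded that the saddle point should look like the ring rather than like the chain. The forecaster argued that the amino group on C9 would push electron density toward C6, and it expected the azo unit to take that density up. The forecaster judged that this polarisation should soften the cost of the closure without removing it. The forecaster pictured the new carbon-nitrogen contact as already developed at the saddle point, and it expected that contact to be still longer than the final single bond.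

Now the calculation, beginning with geometry. The reacting atoms form a ring of four atoms at the transition state, and C6-N4 forms there. The optimised saddle point shows a C6-N4 distance of 2.07 Å at the transition state, to be set beside a C6-N4 distance of 1.49 Å at the product end of the path. On this length, the blind forecast of 2.05 Å for C6-N4 at the transition state was 0.02 Å too short, which counts as a hit.

The next question is how high the saddle point stands. For all energies, the level is ωB97M-V/def2-TZVP//B3LYP-D3(BJ)/def2-SVP in the gas phase and the energies are given in electronic energy, unless something else is named; a barrier is counted from the minimum at the reactant end of the path. The climb from the open chain comes out as a 37.9 kcal/mol barrier in electronic energy above the minimum at the reactant end of the path at ωB97M-V/def2-TZVP//B3LYP-D3(BJ)/def2-SVP in the gas phase. The blind forecast of 42.0 kcal/mol for the barrier in electronic energy above the minimum at the reactant end of the path at ωB97M-V/def2-TZVP//B3LYP-D3(BJ)/def2-SVP in the gas phase was 4.1 kcal/mol too high. Across the whole step the calculation finds a reaction energy in electronic energy between the minima at the two ends of the path at ωB97M-V/def2-TZVP//B3LYP-D3(BJ)/def2-SVP in the gas phase that comes to 2.2 kcal/mol.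

What remains is the look of the transition state, which is read from the bonds themselves. A word on terms: by bond order is meant the Wiberg bond order in the IAO basis, by charge the IAO charge, at B3LYP-D3(BJ)/def2-SVP. The new bond has a bond order of 0.61 for C6-N4 at the transition state, and C6-N4 has covered 59% of the way to its product bond order. Around the rest of the ring stand a bond order of 1.25 for C9-C6, a bond order of 1.46 for C9-N3 and a bond order of 1.33 for N3-N4. As to the course of these changes, along the path the bonds change in one stage. Concerning the place of the saddle point on the path, the blind forecast that the transition state would be late does not hold: the saddle point is central.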